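`O=[C:4]1[CH2:5][C@H:9](c2ccc(C(F)(F)F)cc2)[O:8]1>>O=[C:4]=[O:8].FC(F)(F)c1ccc([CH:9]=[CH2:5])cc1`

`CCC[C@H:9]1[CH2:5][C:4](=O)[O:8]1>>CCC[CH:9]=[CH2:5].O=[C:4]=[O:8]`

As drawn, from left to right, either reaction is a loss of carbon dioxide from a beta-lactone ([2+2] cycloreversion to an alkene).

The single change between the two structures is the group on C9: a para-substituted benzene ring in the 4-(trifluoromethyl)phenyl member, a straight three-carbon chain in the propyl member. Each molecule is a four-membered ring of C4, C5, C9 and O8. C4 is the carbonyl carbon, bonded to O8 and to the methylene carbon C5, with a double bond to an oxygen outside the ring. C9 carries one hydrogen and the varied group, and it closes the ring through its bonds to C5 and O8.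

Two bonds break in both reactions: C5-C4 and C9-O8. C5-C9 rises to a double bond. O8-C4 rises to a double bond as well. Each of these two pairs of atoms is already bonded in the ring.

The varied group sits directly on C9, one of the atoms that loses a bond. In the 4-(trifluoromethyl)phenyl member, the trifluoromethyl group stands on the benzene ring para to the carbon bonded to C9, away from the four reacting atoms. In the propyl member, C9 is bonded to the end carbon of the chain.

C4, O8 and the carbonyl oxygen leave as carbon dioxide. C5 and C9 stay behind as the alkene, with C5 as its methylene end: a styrene bearing the para trifluoromethyl group in the 4-(trifluoromethyl)phenyl member, and a terminal alkene bearing the propyl chain on C9 in the propyl member.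

No structure is optimised anew in the solvent model: the geometries are the gas-phase ones; at 1.0 kcal/mol or less a gap counts as too close to call; either member's barrier starts from the reactant at its lowest located minimum; the barriers are given in electronic energy, all of them at B3LYP-D3(BJ)/def2-SVP. In the gas phase the barrier is 33.7 kcal/mol for the 4-(trifluoromethyl)phenyl member and 36.0 kcal/mol for the propyl member: the 4-(trifluoromethyl)phenyl member has the lower barrier, by 2.3 kcal/mol. In a conductor-like polarizable continuum model of acetonitrile one finds a barrier of 28.7 kcal/mol for the 4-(trifluoromethyl)phenyl member and of 33.1 kcal/mol for the propyl member: the two lie 4.4 kcal/mol apart, and the 4-(trifluoromethyl)phenyl member has the lower barrier. The barriers move by -5.0 kcal/mol for the 4-(trifluoromethyl)phenyl member and by -2.9 kcal/mol for the propyl member between the gas phase and the conductor-like model of acetonitrile; taken as the propyl member's barrier less the 4-(trifluoromethyl)phenyl member's, the gap is +2.3 kcal/mol in the gas phase and +4.4 kcal/mol in the conductor-like model of acetonitrile, a move of 2.1 kcal/mol. Over 196 counted pairs, made of 106 reactions of this class, by size, the median move is 4.3 kcal/mol for a barrier and 1.4 kcal/mol for a gap, and eight gaps of ten move by 3.1 kcal/mol or less; where the gap is called in the gas phase, in 151 pairs, the order holds in the conductor-like model of acetonitrile in 140, turns in none and is too close to call in 11; this pair is one of those counted. If a further pair of this class is in question, the gap in the conductor-like model of acetonitrile is estimated as the gap in the gas phase, plus or minus 3.1 kcal/mol in eight cases of ten; against a gap's 1.4 kcal/mol, a barrier's own median move is 4.3 kcal/mol: twice as much or more; none of these numbers says how accurate the continuum model is. Here the gap moves by 2.1 kcal/mol, which is within the allowance of 3.1 kcal/mol; the 4-(trifluoromethyl)phenyl member has the lower barrier in the gas phase and in the conductor-like model of acetonitrile alike: the order holds.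

How often such an estimate holds was counted on some computed cases of the class; for further cases it may hold less often.

On the same geometries the more reliable ωB97M-V/def2-TZVP gives gas-phase barriers of 40.7 kcal/mol for the 4-(trifluoromethyl)phenyl member and 40.5 kcal/mol for the propyl member. By those values the two barriers are too close to rank.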